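Notes to self on the ring opening of `[NH2:4][c:6]1[cH:2][nH:1][nH:8]1`. The bonds change inside a ring of four reacting atoms at the saddle point: N1, C2, C6 and N8. With labels the step reads `[cH:2]1[c:6]([NH2:4])[nH:8][nH:1]1>>[CH:2](/[C-:6]=[NH2+:4])=[NH+:1]/[NH-:8]`.

Reading the reactant as drawn: N1 and N8 each carry a hydrogen and are joined to one another, C2 carries a hydrogen and sits next to N1, and C6 sits next to N8 and bears the amino nitrogen N4. In the product the chain runs N8, N1, C2, C6, N4, so only one bond of the drawing is gone. N8-C6 breaks. The drawing of the product puts formal charges on four atoms: minus on N8 and C6, plus on N1 and N4. No atom leaves and no hydrogen moves; reactant and product have the same atoms, and `[NH-]/[NH+]=C\[C-]=[NH2+]` is the open-chain form.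

Bookkeeping before any energy: what follows is electronic energy at B3LYP-D3(BJ)/def2-SVP in the gas phase wherever nothing else is named, with each barrier counted from the minimum at the reactant end of the path. The saddle point and the two minima beside it were optimised only there; the other levels are single points on those same structures.

What I want to have on hand later: how high is the barrier for opening this ring, and what does the number do when the level is exchanged while the structures stay put? How far apart do the levels place it?

Shifts come ahead of the absolute values, starting with the level that shares the basis set of the optimisation. There, in electronic energy in the gas phase, the change from B3LYP-D3(BJ)/def2-SVP to B3LYP/def2-SVP//B3LYP-D3(BJ)/def2-SVP moves the barrier, counted from the minimum at the reactant end of the path, by 0.3 kcal/mol, which counts as about the same. Next the two levels with the other basis set. For the one, in electronic energy in the gas phase, the change from B3LYP-D3(BJ)/def2-SVP to M06-2X/def2-TZVP//B3LYP-D3(BJ)/def2-SVP raises the barrier, counted from the minimum at the reactant end of the path, by 8.1 kcal/mol. For the other, in electronic energy in the gas phase, the change from B3LYP-D3(BJ)/def2-SVP to ωB97M-V/def2-TZVP//B3LYP-D3(BJ)/def2-SVP raises the barrier, counted from the minimum at the reactant end of the path, by 6.5 kcal/mol.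

Now the barriers themselves, same order of levels: with the saddle point and the minima on both sides kept as optimised at B3LYP-D3(BJ)/def2-SVP, the barrier in electronic energy above the minimum at the reactant end of the path in the gas phase comes to 35.1 kcal/mol at B3LYP-D3(BJ)/def2-SVP, 35.4 kcal/mol at B3LYP/def2-SVP, 43.2 kcal/mol at M06-2X/def2-TZVP and 41.6 kcal/mol at ωB97M-V/def2-TZVP.

The reaction energies get their own paragraph. How does the open chain stand against the ring at each level? At the level of the optimisation the calculation finds a 14.8 kcal/mol reaction energy in electronic energy between the minima at the two ends of the path at B3LYP-D3(BJ)/def2-SVP in the gas phase. The single points on the same minima yield a 14.8 kcal/mol reaction energy in electronic energy between the minima at the two ends of the path at B3LYP/def2-SVP//B3LYP-D3(BJ)/def2-SVP in the gas phase. Then comes a 23.1 kcal/mol reaction energy in electronic energy between the minima at the two ends of the path at M06-2X/def2-TZVP//B3LYP-D3(BJ)/def2-SVP in the gas phase. The remaining entry is a 23.3 kcal/mol reaction energy in electronic energy between the minima at the two ends of the path at ωB97M-V/def2-TZVP//B3LYP-D3(BJ)/def2-SVP in the gas phase.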